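Carbon monoxide and a cyano-substituted vinyl hydroperoxide give one product in `[C-:7]#[O+:6].C=[C:8](C#N)[O:9]O>>C=[C:8](C#N)[C:7](=[O:6])[O:9]O`. How high is the barrier of this step, and where between the two sides does its saddle point stand? The convention of the answer: what follows is electronic energy at B3LYP-D3/TZVP in the gas phase wherever nothing else is named, with each barrier counted from the separate reactants, each as the data set optimised it on its own. The RGD1 data set gives the energies, at B3LYP-D3/TZVP; ours, on the set's geometries, are the bond orders and charges, at B3LYP-D3(BJ)/def2-SVP; the set assigned the saddle point to this reaction with a trained classifier, and it reports no path followed from it at a DFT level.

Which bonds change? In the reactants C8 bears a methylene group, a cyano group and the oxygen O9, and O9 bears the hydroxyl oxygen. In the product C7 sits between C8 and O9. So C7-C8 forms, C7-O9 forms, and C8-O9 breaks. O6 is bonded to C7 on both sides of the reaction.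

What shape does the transition state have? C7, C8 and O9 are the reacting atoms, and each is bonded to both others on one side or the other. They make a ring of three atoms at the saddle point.

What would one say about the two carbon-oxygen distances in that ring from the structures alone? The forecaster pictured C8-O9 as stretched beyond a normal single bond but not gone. It reasoned that O9 had begun to bridge without having come to rest on C7, so that C7-O9 should be the longer of the two.

The calculation gives the triangle lengths of 1.71 Å for C7-C8 and 1.94 Å for C7-O9 and 1.79 Å for C8-O9 at the transition state. On the breaking bond: the forecast of 1.78 Å for C8-O9 is 0.01 Å shorter than the calculated value and counts as a hit. On the forming carbon-oxygen bond: the forecast of 1.95 Å for C7-O9 is 0.01 Å longer than the calculated value and counts as a hit.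

How far has each bond changed at the saddle point? A word on the measures: charges are IAO charges and bond orders are Wiberg bond orders in the IAO basis, at B3LYP-D3(BJ)/def2-SVP on the data set's geometries. The calculation finds that C7-C8 stands at 74% of its change in bond order at the transition state, and that C7-O9 stands at 35% of its change in bond order. For the breaking bond, C8-O9 stands at 55% of its change in bond order. On the two bonds to C7: at the transition state, C7-C8 is further along than C7-O9. The carbonyl bond of the incoming molecule shows a C7-O6 bond order of 2.26 at the transition state.

Where does that place the saddle point? Over the whole triangle, the three forming and breaking bonds have made 55% of their change in bond order on average, and the saddle point is central.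

How high would the barrier be guessed? The forecaster reasoned that three bonds rearranging at once around a small ring should cost a great deal. It thought that the cyano group would make C8 open to attack by C7, which is probably mistaken, since a cyano group on an alkene chiefly activates the far carbon, here the methylene carbon. It also thought that the neighbouring hydroxyl oxygen would weaken C8-O9 and let O9 migrate willingly, so that the cost should stay under that of insertion into an unactivated bond.

The calculation gives a 65.6 kcal/mol barrier in electronic energy at B3LYP-D3/TZVP in the gas phase (above the separate reactants, each as the data set optimised it on its own). On the barrier: the blind forecast of 41.0 kcal/mol for the barrier in electronic energy at B3LYP-D3/TZVP in the gas phase (above the separate reactants, each as the data set optimised it on its own) lies 24.6 kcal/mol under the calculated value.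

What of the two sides against each other? The calculation gives a reaction energy in electronic energy at B3LYP-D3/TZVP in the gas phase (between the molecules of the two sides, each as the data set optimised it on its own) that comes to -22.8 kcal/mol. For the way back it gives an 88.4 kcal/mol reverse barrier in electronic energy at B3LYP-D3/TZVP in the gas phase (above the product as the data set optimised it on its own).

In short: a barrier of 65.6 kcal/mol in electronic energy at B3LYP-D3/TZVP in the gas phase (above the separate reactants, each as the data set optimised it on its own); a central transition state.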